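`[CH:6]#[N+:8][O-:2].CC(C)(C)/[CH:3]=[CH:4]/[N+](=O)[O-]`

Let me start with the bonds. C6-C4 forms. O2-C3 forms. Those are the two new bonds, and I read them off `[CH:6]#[N+:8][O-:2].CC(C)(C)/[CH:3]=[CH:4]/[N+](=O)[O-]>>CC(C)(C)[C@@H:3]1[O:2][N:8]=[CH:6][C@H:4]1[N+](=O)[O-]`.

The first molecule is `[CH:6]#[N+:8][O-:2]`. C6 is one end, O2 is the other end, N8 sits between them. The second molecule is `CC(C)(C)/[CH:3]=[CH:4]/[N+](=O)[O-]`. C3 carries the tert-butyl group. C4 carries the nitro group. I join carbon to carbon and oxygen to carbon. That fixes which end goes where.

What else changes in the drawing? C6-N8 is drawn triple at the start and double in the product. C4-C3 drops to a single bond. The formal charges on N8 and O2 are gone in `CC(C)(C)[C@@H]1ON=C[C@H]1[N+](=O)[O-]`. The product holds a ring with five members.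

At the saddle point the reacting atoms C6, N8, O2, C3 and C4 form a ring of five atoms. The geometries were optimised at B3LYP-D3(BJ)/def2-SVP, in the gas phase. All further levels are single points on those geometries.

Now I need an energy, and I fix the convention for it: barriers are counted from the separated molecules; unless something else is named they are given in electronic energy, in the gas phase, at B3LYP-D3(BJ)/def2-SVP.

How high is the climb at the geometry's own level? I find a barrier in electronic energy above the separated molecules at B3LYP-D3(BJ)/def2-SVP in the gas phase that comes to 8.6 kcal/mol. And what does closing the ring give back? Here comes a -42.9 kcal/mol reaction energy in electronic energy between the separate, relaxed molecules of the two sides at B3LYP-D3(BJ)/def2-SVP in the gas phase.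

What does another basis set give with the name in front kept? The single points yield a barrier in electronic energy above the separated molecules at B3LYP-D3(BJ)/def2-TZVP//B3LYP-D3(BJ)/def2-SVP in the gas phase that comes to 11.6 kcal/mol. As for the shift, set against B3LYP-D3(BJ)/def2-SVP, B3LYP-D3(BJ)/def2-TZVP//B3LYP-D3(BJ)/def2-SVP raises the barrier, counted from the separated molecules, by 3.0 kcal/mol, both in electronic energy in the gas phase. The reaction side shows a -37.3 kcal/mol reaction energy in electronic energy between the separate, relaxed molecules of the two sides at B3LYP-D3(BJ)/def2-TZVP//B3LYP-D3(BJ)/def2-SVP in the gas phase.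

Back to the basis set of the geometry, with another name in front. What comes out there? I get a barrier in electronic energy above the separated molecules at PBE0-D3(BJ)/def2-SVP//B3LYP-D3(BJ)/def2-SVP in the gas phase that comes to 8.6 kcal/mol. For the shift, set against B3LYP-D3(BJ)/def2-SVP, PBE0-D3(BJ)/def2-SVP//B3LYP-D3(BJ)/def2-SVP moves the barrier, counted from the separated molecules, by 0.1 kcal/mol, which counts as about the same, both in electronic energy in the gas phase. Beside it stands a -49.5 kcal/mol reaction energy in electronic energy between the separate, relaxed molecules of the two sides at PBE0-D3(BJ)/def2-SVP//B3LYP-D3(BJ)/def2-SVP in the gas phase.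

One level is left. What does it make of this saddle point? The answer is a barrier in electronic energy above the separated molecules at ωB97M-V/def2-TZVP//B3LYP-D3(BJ)/def2-SVP in the gas phase that comes to 12.9 kcal/mol. The products come with a -48.2 kcal/mol reaction energy in electronic energy between the separate, relaxed molecules of the two sides at ωB97M-V/def2-TZVP//B3LYP-D3(BJ)/def2-SVP in the gas phase. And the shift: set against B3LYP-D3(BJ)/def2-SVP, ωB97M-V/def2-TZVP//B3LYP-D3(BJ)/def2-SVP raises the barrier, counted from the separated molecules, by 4.3 kcal/mol, both in electronic energy in the gas phase.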